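The forecaster thought of a diene and a dienophile tied into one chain on seeing this step: `O=C/[C:5](=[CH:8]\CCC[CH:4]=[CH2:2])[CH:9]=[CH2:7]>>O=C[C:5]1=[CH:9][CH2:7][CH2:2][C@@H:4]2CCC[C@H:8]21`. The step drawn here, read from left to right, is an intramolecular Diels-Alder reaction.

Read the labels with me before you go on. C7, C9, C5 and C8 run in a row, and C5 carries the aldehyde group. C4 and C2 are the terminal alkene, and C4 is joined to C8 through three methylene carbons. Two bonds form, C8-C4 and C7-C2. C8-C4 closes a five-membered ring through those methylene carbons, and C7-C2 closes a six-membered ring. C5-C9 rises to a double bond. C8-C5 drops to a single bond, C9-C7 drops to a single bond and C4-C2 drops to a single bond.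

What should the barrier be? The forecaster argued that the aldehyde would lower the electron density of the diene. It reasoned that the plain terminal alkene would then be a poor electronic match. The forecaster expected the short tether to twist in the trans arrangement, and that twist should add to the cost. The forecaster concluded that these two things would push the barrier up.

And the lengths of the new bonds? The forecaster expected the tether to pull C4 towards C8. C8-C4 should then be the shorter of the two at the saddle point, with C7-C2 the longer.

What about the look of the saddle point? The forecaster pictured both bonds still well above their final lengths, with the six-membered ring already largely shaped. It concluded that the transition state would sit centrally between reactant and product.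

Now for the calculation. The transition state you are looking at has a trans ring fusion. The path has a single stage, and its saddle point carries a single imaginary frequency of 470i cm-1.

Start with the scale for the new bonds: the finished ring system has a C8-C4 distance of 1.53 Å at the product end of the path and a C7-C2 distance of 1.54 Å. How long are they at the saddle point? The optimised structure has a C8-C4 distance of 2.18 Å at the transition state. The forecast of 2.15 Å for C8-C4 turned out 0.03 Å too short, which counts as a hit. The other forming bond stands at a C7-C2 distance of 2.32 Å. The forecast of 2.35 Å for C7-C2 turned out 0.03 Å too long, which counts as a hit. Which atoms carry the motion across the saddle? C8-C4 makes up 45% of the stretching of the two forming bonds in the imaginary mode, and C7-C2 makes up 55% of the stretching of the two forming bonds in the imaginary mode.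

How far have the bonds come? Bond orders are Wiberg bond orders in the IAO basis and charges are IAO charges, at B3LYP-D3(BJ)/def2-SVP. The two forming bonds carry a bond order of 0.37 for C8-C4 at the transition state and a bond order of 0.34 for C7-C2. The carbon-carbon double bonds as drawn show a bond order of 1.38 for C8-C5, a bond order of 1.56 for C9-C7 and a bond order of 1.52 for C4-C2. The link between C5 and C9 has a bond order of 1.30 for C5-C9. The two forming bonds have made 36% of their change in bond order on average, and the structure has a synchronicity of 0.95 at the transition state. The blind forecast that the transition state would be central does not hold: the transition state is early.

How high is the climb, then? Unless something else is named, barriers are counted from the minimum at the reactant end of the path and given in electronic energy, in the gas phase, at B3LYP-D3(BJ)/def2-TZVP//B3LYP-D3(BJ)/def2-SVP. Across the whole step the computed balance is a -34.3 kcal/mol reaction energy at B3LYP-D3(BJ)/def2-TZVP//B3LYP-D3(BJ)/def2-SVP in the gas phase, in electronic energy, between the minima at the two ends of the path. What does a continuum medium do to the climb? The barrier, counted from the reactant at its lowest located minimum, moves by 0.5 kcal/mol on the way from the gas phase into the SMD (solvation model based on density) continuum model of acetonitrile, at B3LYP-D3(BJ)/def2-SVP, in electronic energy: the two values count as about the same. You can also change the functional and the basis set. Keeping the structures of the saddle point and of the minima on both sides as B3LYP-D3(BJ)/def2-SVP gave them, the barrier in electronic energy above the minimum at the reactant end of the path in the gas phase is 18.0 kcal/mol at B3LYP-D3(BJ)/def2-SVP, 15.3 kcal/mol at PBE0-D3(BJ)/def2-SVP, 22.0 kcal/mol at ωB97X-D/def2-SVP, 23.4 kcal/mol at ωB97X-D/def2-TZVP and 19.5 kcal/mol at B3LYP-D3(BJ)/def2-TZVP. The blind forecast of 26.0 kcal/mol for the barrier in electronic energy above the minimum at the reactant end of the path at B3LYP-D3(BJ)/def2-TZVP//B3LYP-D3(BJ)/def2-SVP in the gas phase turned out 6.5 kcal/mol too high. With the geometries unchanged, a better level, ωB97M-V/def2-TZVP, gives this step a barrier of 22.3 kcal/mol and a reaction energy of -42.7 kcal/mol.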